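You begin with the groups on the reacting carbons, as the drawing gives them: `C[C@@H:1]([O:7]N)[CH:9](O)[OH:5]>>C[C@H:1]([OH:5])[C@H:9](O)[O:7]N`. Two carbon-oxygen bonds form and two carbon-oxygen bonds break: this step and the other members of its class, steps that start from one molecule, taken from two public data sets and computed anew, share this pattern of bonds. Membership goes by the changing bonds and by which of them share an atom, not by what else the molecule bears; the largest member has 9 non-hydrogen atoms.

What do you find on C1 in the reactant? It bears a methyl group, a hydrogen and O7. The oxygen O7 carries an amino group, so C1 holds an aminooxy group. And the neighbour of C1? That is C9, which bears a hydrogen and two hydroxyl groups, and the oxygen of one of these is labelled O5. Does the reactant contain a ring as drawn? It does not: you are looking at an open chain of three carbons.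

Which bonds change? C1-O7 breaks and C9-O5 breaks, while C9-O7 forms and C1-O5 forms. At the saddle point, C1, O7, C9 and O5 make up a ring of four atoms. What is new in the product? C1 now bears a hydroxyl group through O5, and C9 now bears the aminooxy group through O7 beside its other hydroxyl group. With four different groups on it, C9 is drawn as a stereocentre.

Both barriers are electronic energies in the gas phase, counted from the minimum at the reactant end of the path, on geometries from B3LYP-D3(BJ)/def2-SVP. 81.1 kcal/mol at B3LYP/def2-SVP, 80.7 kcal/mol at B3LYP-D3(BJ)/def2-SVP: this step's barrier moves by -0.4 kcal/mol between the two. In its class, 127 steps computed alike, the same change comes to -0.3 kcal/mol in the median and to between -0.6 kcal/mol and 0.0 kcal/mol in eight of ten: this step lies inside that span. Between B3LYP/def2-SVP and B3LYP-D3(BJ)/def2-SVP the class's median move is small, -0.3 kcal/mol: on a next step of this class computed alike it is the allowance that counts: 0.3 kcal/mol around the barrier at B3LYP/def2-SVP with the median added, as in eight of ten or more of these steps. Left as it stands, this step's 81.1 kcal/mol at B3LYP/def2-SVP lies 0.4 kcal/mol from its barrier at B3LYP-D3(BJ)/def2-SVP; once the median is added the distance is 0.1 kcal/mol (the sum: 80.8 kcal/mol): within the allowance. The 127 steps counted include this step.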